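Two bonds have to be made in `[CH:4]#[N+:1][S-:3].CC(C)C(=O)[CH:9]=[CH2:6]>>CC(C)C(=O)[C@@H:9]1[S:3][N:1]=[CH:4][CH2:6]1`: C4-C6 and S3-C9. Neither molecule sheds an atom, and every heavy atom of both reactants reappears in the product.

The step drawn here, read from left to right, is a 1,3-dipolar cycloaddition of a nitrile sulfide to an alkene.

The nitrile sulfide `[CH:4]#[N+:1][S-:3]` is a chain of three heavy atoms. C4 carries one hydrogen and is joined to N1 by a triple bond, and N1 is joined to the terminal S3. As drawn, N1 bears a formal positive charge and S3 a formal negative charge. C4 bears no substituent beyond its hydrogen.

The alkene `[CH2:6]=[CH:9]C(=O)C(C)C` is a vinyl ketone. Its methylene end, C6, carries two hydrogens and is doubly bonded to C9. C9 carries one hydrogen and the carbonyl group, and the carbonyl carbon in turn bears an isopropyl group. Of the two alkene carbons, C9 therefore stands next to the carbonyl group, while C6 has no group of its own.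

The new connections run crosswise between the two molecules. C4-C6 forms between the hydrogen-bearing carbon of the nitrile sulfide and the methylene end of the alkene. S3-C9 forms between the terminal sulfur and the alkene carbon that bears the carbonyl group. C4-N1 drops to a double bond, and C6-C9 drops to a single bond. S3 stays attached to N1.

The product `CC(C)C(=O)[C@H:9]1[CH2:6][CH:4]=[N:1][S:3]1` is a five-membered ring, and its atoms run S3, N1, C4, C6, C9 around it. The double bond of the ring lies between N1 and C4, and C6 is now a ring methylene group. The formal charges of the reactant are gone from the drawing. C9 keeps its hydrogen and its carbonyl group, which stands outside the ring, and it is drawn as a stereocentre of one configuration.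

The two drawings fix the connectivity at each end of the path, and they say nothing about the stretch between those ends. Where between them does the saddle point lie, and how far have C4-C6 and S3-C9 come there?

At B3LYP-D3(BJ)/def2-SVP in the gas phase: electronic energies, counted from the complex of the two partners; a bond's progress is the share made of its change in Wiberg bond order between the path's two ends. The step has a barrier of 6.7 kcal/mol and a reaction energy of -39.4 kcal/mol. The saddle point in numbers: C4-C6 2.25 Å (bond order 0.27) and S3-C9 2.92 Å (bond order 0.17). At the saddle point the two forming bonds have come 22% of their way on the mean; its class, 410 steps computed alike, has a median of 27%, with eight of ten from 22% to 32%: this step lies at the lower edge of that span, within a point of its end. Cut in two at their median reaction energy, -33.6 kcal/mol, these steps part so: the more downhill half has its saddle points at a median of 26%, the other half at 29%: in this class the bonds have come less far at the saddle points of the more downhill steps; this step is of the more downhill half. Three classes computed alike, in the order of their median reaction energies, each with that median and with the median of how far the bonds have come at its saddle points: this step's own class, 410 steps: -33.6 kcal/mol, 27%; 97 steps of the kind a transfer of two hydrogens from an amine borane to a carbonyl group: -15.3 kcal/mol, 38%; 32 steps of the kind a [2+2] cycloreversion of a cyclobutanone to a ketene and an alkene: +22.7 kcal/mol, 52%. In this step's class the bonds have come within 5 points of the class's median in eight of ten or more of the steps: so much to allow for on a next step of the class; less far the more downhill that next step is. This step's reaction energy is better taken from ωB97M-V/def2-TZVP, which on the same geometries gives -47.5 kcal/mol. At ωB97M-V/def2-TZVP the median reaction energy for this step's class would be about -44 kcal/mol in place of -33.6 kcal/mol.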